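`O=c1o[cH:2][cH:7][cH:3][c:9]1C(F)(F)F.CO[C:6]#[CH:5]>>CO[C:6]1=[CH:5][C@@:9]2(C(F)(F)F)C(=O)O[C@@H:2]1[CH:7]=[CH:3]2`

`O=c1o[cH:2][cH:7][cH:3][c:9]1C(F)(F)F.[CH:5]#[CH:6]>>O=C1O[C@H:2]2[CH:7]=[CH:3][C@:9]1(C(F)(F)F)[CH:5]=[CH:6]2`

The pair shown is made of two reactions of a single class: from left to right as drawn, a Diels-Alder reaction of a 2-pyrone with an alkyne each time.

Both the methoxy member and the hydrogen member start from the same pyrone, which carries a trifluoromethyl group on C9, the ring carbon beside the carbonyl carbon. In each member, the left-hand side holds that pyrone and an alkyne with its triple bond between C5 and C6. The right-hand side holds one bicyclic molecule. Set the two sides against each other, and the right-hand side has two bonds that the left-hand side lacks: C9-C5 and C2-C6, each joining an alkyne carbon to a ring carbon. No pair of bonded atoms comes apart. C5-C6 goes from a triple bond to a double bond. In the pyrone ring, C9-C3 and C7-C2 each drop to a single bond, and C3-C7 rises to a double bond. C2 and C9 become bridgeheads, joined by three bridges: the ring oxygen with the carbonyl carbon, C7 with C3, and C5 with C6.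

The one group changed sits on C6. The methoxy member has a methoxy group there and the hydrogen member has a hydrogen. On the left-hand side, this group is on an alkyne carbon, an atom whose bonds change. On the right-hand side, it is on that same carbon, now bonded to C2 and double-bonded to C5.

The four numbers rest on the structures optimised in the gas phase; a reaction energy is, for both members, the difference between the separate, relaxed molecules of the two sides, left-hand side subtracted from right-hand side; lower means further towards the negative; at 1.0 kcal/mol or less apart, two reaction energies are too close to call; the reaction energies compared are electronic ones, from the single level B3LYP-D3(BJ)/def2-SVP.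

For the reaction energy in the gas phase the calculation returns -47.8 kcal/mol for the methoxy member and -38.8 kcal/mol for the hydrogen member: a difference of 9.0 kcal/mol, and the methoxy member lies lower.

The reaction energies in a conductor-like polarizable continuum model of acetonitrile are -44.7 kcal/mol (the methoxy member) and -35.8 kcal/mol (the hydrogen member): the methoxy member is lower in reaction energy by 8.9 kcal/mol.

Run the hydrogen member's reaction forwards and the methoxy member's backwards, on paper: the energy of that exchange is the hydrogen member's reaction energy less the methoxy member's.

Putting the conductor-like model of acetonitrile in place of the gas phase shifts the methoxy member's reaction energy by +3.1 kcal/mol and the hydrogen member's by +3.0 kcal/mol; that takes the difference from +9.0 kcal/mol to +8.9 kcal/mol: a change of 0.1 kcal/mol.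

For 533 pairs from 315 reactions of the class, one reaction energy shifts by 2.0 kcal/mol and a pair's difference by 0.5 kcal/mol (median sizes); in eight pairs out of ten the difference changes by 0.9 kcal/mol at most; ranking is possible in the gas phase for 414 pairs: in the conductor-like model of acetonitrile the ranking comes out the same in 383, opposite in none, too close to call in 31; that count includes this pair.

Given a further pair from this class, carry the difference in the gas phase over unchanged; eight times out of ten the difference in the conductor-like model of acetonitrile lies within 0.9 kcal/mol of that; the lower member stays the lower in 383 of 414 pairs that can be ranked; for a single reaction energy the median shift is 2.0 kcal/mol, two times the difference's 0.5 kcal/mol or more; agreement between the two settings is counted; the accuracy of the continuum model is a separate matter.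

The rule, applied to this pair, misses by 0.1 kcal/mol, within the 0.9 kcal/mol allowed; the ranking is the same both times: the methoxy member lies lower in the gas phase and in the conductor-like model of acetonitrile.

How often such an estimate holds was counted on some computed cases of the class; for further cases it may hold less often.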